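`C[C:1]1(C)[C:3](=O)[O:4][C@@H:6]1c1ccoc1>>C[C:1](C)=[CH:6]c1ccoc1.O=[C:3]=[O:4]`

`C[C:1]1(C)[C:3](=O)[O:4][C@H:6]1C1CCC1>>C[C:1](C)=[CH:6]C1CCC1.O=[C:3]=[O:4]`

As drawn, from left to right, either reaction is a loss of carbon dioxide from a beta-lactone ([2+2] cycloreversion to an alkene).

The 3-furyl member and the cyclobutyl member share one ring and one set of bond changes. Each reactant is a four-membered ring of three carbons and one oxygen. Around that ring, C1 carries two methyl groups and is bonded to the carbonyl carbon C3, C3 is bonded to the ring oxygen O4, O4 is bonded to C6, and C6 is bonded back to C1. In both reactions, C1-C3 breaks and C6-O4 breaks. C1-C6 rises to a double bond, and O4-C3 rises to a double bond. The one group changed from member to member stands on C6, beside its single hydrogen. The 3-furyl group is a five-membered ring holding one oxygen, and the cyclobutyl group is a four-membered ring of carbons. Either group is attached directly to C6, an atom that loses its bond to O4, and its own ring atoms form and break no bonds as drawn. The products are carbon dioxide, built from C3, O4 and the carbonyl oxygen, and a trisubstituted alkene with two methyl groups on C1 and the varied group on C6.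

Which barrier is the lower is said only for gaps over 1.0 kcal/mol; electronic energy and the gas phase apply to every barrier here; both levels use one set of geometries, optimised at B3LYP-D3(BJ)/def2-SVP; the two barriers have the same kind of zero: the reactant at its lowest located minimum.

At M06-2X/def2-TZVP, the 3-furyl member has a barrier of 39.6 kcal/mol and the cyclobutyl member one of 41.0 kcal/mol: the 3-furyl member has the lower barrier, by 1.4 kcal/mol.

At ωB97M-V/def2-TZVP one finds a barrier of 39.4 kcal/mol for the 3-furyl member and of 40.4 kcal/mol for the cyclobutyl member; the gap, 1.0 kcal/mol, is too close to call.

From M06-2X/def2-TZVP to ωB97M-V/def2-TZVP the 3-furyl member's barrier moves by -0.2 kcal/mol and the cyclobutyl member's by -0.6 kcal/mol; with its sign, as the cyclobutyl member's barrier less the 3-furyl member's, the gap reads +1.4 kcal/mol and then +1.0 kcal/mol: a move of 0.4 kcal/mol.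

With 196 pairs of 106 reactions of this class counted, a barrier's move has a median size of 0.6 kcal/mol, a gap's move one of 0.3 kcal/mol, and eight of ten gaps move by no more than 0.5 kcal/mol; of the 145 pairs with a called gap at M06-2X/def2-TZVP the order is the same at ωB97M-V/def2-TZVP for 139, the other way round for none and too close to call for 6; this pair is one of those counted.

As for a further pair of this class, the estimate of the gap at ωB97M-V/def2-TZVP is the gap at M06-2X/def2-TZVP, to within 0.5 kcal/mol in eight cases of ten; against a gap's 0.3 kcal/mol, a barrier's own median move is 0.6 kcal/mol: twice as much or more; these numbers are on the change of level alone, not on how true either level is.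

This pair's own move of the gap, 0.4 kcal/mol, lies within the 0.5 kcal/mol that covers eight cases of ten; the order of the two is called at M06-2X/def2-TZVP and too close to call at ωB97M-V/def2-TZVP.

How often such an estimate holds was counted on some computed cases of the class; for further cases it may hold less often.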